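`[CH3:8][OH:4].Cc1ccc(/[CH:7]=[N:6]/C)cc1`

Which of the bonds H8-C7, H4-N6, H8-C8 and O4-H4 have to be made, and which broken, in `[CH3:8][OH:4].Cc1ccc(/[CH:7]=[N:6]/C)cc1>>[CH2:8]=[O:4].Cc1ccc([CH2:7][NH:6]C)cc1`?

The step drawn here, read from left to right, is an uncatalysed transfer of two hydrogens from an alcohol to an imine.

What are the two molecules on the left? The alcohol is methanol, `[CH3:8][OH:4]`. Its carbon C8 carries three hydrogens, one of them H8, and is joined by a single bond to O4, which carries H4. The imine is `C/[N:6]=[CH:7]/c1ccc(C)cc1`. Its carbon C7 carries one hydrogen and stands on a benzene ring, a six-membered ring with a methyl group para to C7. Its nitrogen N6 carries a methyl group and is joined to C7 by a double bond, drawn E. Neither molecule carries a formal charge.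

Where do the two hydrogens start and end? H8 starts on C8 and ends on C7; H4 starts on O4 and ends on N6. H8-C8 and O4-H4 break, and H8-C7 and H4-N6 form.

What changes between the heavier atoms? C8-O4 rises to a double bond, and C7-N6 drops to a single bond. No bond forms between C8 and C7 or between O4 and N6, and the right side again has two separate molecules.

What takes no part in these changes? The benzene ring, its methyl group and the methyl group on N6 stand as drawn on both sides, as do the two other hydrogens on C8 and the hydrogen already on C7.

What is new on the right? Formaldehyde, `[CH2:8]=[O:4]`, has C8 with two hydrogens and O4 with none. The secondary amine `C[NH:6][CH2:7]c1ccc(C)cc1` has C7 as a methylene group between the ring and N6, and N6 carries the former H4.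

In this class two molecules meet at the saddle point; level, geometries and harmonic frequencies: B3LYP-D3(BJ)/def2-SVP, gas phase; both barriers count from the separated molecules.

Added here is the change in zero-point energy, the energy that a molecule's vibrations keep even at absolute zero.

The barrier goes from 21.0 kcal/mol in electronic energy to 19.7 kcal/mol with zero-point energy: by -1.3 kcal/mol.

76 reactions of the class are counted: their median correction is -1.3 kcal/mol, and four of five run from -2.0 kcal/mol to -0.7 kcal/mol.

Taking 1.3 kcal/mol off the electronic barrier of each of these reactions gave the one with zero-point energy to within 0.7 kcal/mol in at least four cases in five: the margin to keep.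

Here: 21.0 kcal/mol less 1.3 kcal/mol leaves 19.7 kcal/mol, against 19.7 kcal/mol computed: 0.0 kcal/mol apart, inside the margin. B3LYP-D3(BJ)/def2-SVP puts this step's electronic barrier too low: on the same geometries ωB97M-V/def2-TZVP gives 31.2 kcal/mol.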